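Let us start with what the forecaster has in front of it: the open chain `[O:8]=[CH:2][C:3]#[C:1][C:5]#[CH:9]`, the ring `[O:8]1[CH:9]=[C:5]=[C:1]=[C:3]=[CH:2]1`, the list of bonds that change, and the question. What it lacks is any energy, any length, any bond order of the calculation.

We read the structures ourselves. An aldehyde sits at one end of a diyne, a terminal alkyne hydrogen at the other. O8-C9 forms, and that closes a ring of six atoms. Nothing breaks. In the drawing C5-C9 drops to a double bond, C1-C5 rises to a double bond, C3-C1 drops to a double bond, C2-C3 rises to a double bond, and O8-C2 drops to a single bond. The product is then a chain of four consecutive double bonds held in the ring with the oxygen.

Now the forecast. The forecaster reasoned that a ring of this size could not take the linear geometry that the cumulated carbons want. It expected the product to lie high above the open chain, and it concluded that the transition state should look like the product. The forecaster pictured the diyne backbone having to bend a long way to bring the oxygen round to the terminal carbon, and it expected that bending to be the main cost of the climb. It judged that the aldehyde oxygen would be a poor nucleophile toward an alkyne that it mistakenly took to be unpolarised (conjugation with the aldehyde through the diyne does polarise it), and that no substituent would help. The forecaster expected the new carbon-oxygen bond to be already on the way to its final length at the saddle point.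

So what does the calculation give? On the course of the path, the path has a single stage, and the saddle point has a single imaginary frequency of 429i cm-1. For the geometry we find O8-C9 at 1.94 Å at the transition state, set against O8-C9 at 1.36 Å at the product end of the path. A word on definitions: the bond orders are of Wiberg's kind, in the IAO basis and the charges are IAO charges. With that settled, the calculation gives an O8-C9 bond order of 0.44 at the transition state, and O8-C9 stands at 36% of its change in bond order. Along the carbon chain we find a C5-C9 bond order of 2.19, a C1-C5 bond order of 1.45 and a C3-C1 bond order of 2.20. At the aldehyde end come a C2-C3 bond order of 1.12 and an O8-C2 bond order of 1.64.

How high is it? The convention: energies are given in electronic energy at B3LYP-D3(BJ)/def2-SVP in the gas phase, unless something else is named, and a barrier is counted from the minimum at the reactant end of the path. The calculation gives a 62.9 kcal/mol barrier in electronic energy above the minimum at the reactant end of the path at B3LYP-D3(BJ)/def2-SVP in the gas phase. For the whole step it gives a reaction energy of 44.8 kcal/mol in electronic energy between the minima at the two ends of the path at B3LYP-D3(BJ)/def2-SVP in the gas phase.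

Now we go through the guesses one at a time. On the new bond: the blind forecast of 1.85 Å for O8-C9 at the transition state came out 0.09 Å too short, which counts as a hit. On where the saddle point lies along the path: the blind forecast that the transition state would be late does not hold: the saddle point is early. On the height: the blind forecast of 45.0 kcal/mol for the barrier in electronic energy above the minimum at the reactant end of the path at B3LYP-D3(BJ)/def2-SVP in the gas phase came out 17.9 kcal/mol too low.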